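Which bonds change in `C[N+:4](=[CH2:1])[CH2-:6].CCOC[C:2]#[CH:3]>>CCOC[C:2]1=[CH:3][CH2:1][N:4](C)[CH2:6]1`, and what does each molecule bring to them?

The ring of five atoms in which the bonds change takes C1, N4 and C6 from the ylide `C=[N+]([CH2-])C` and C2 and C3 from the alkyne `C#CCOCC`. The step drawn here, read from left to right, is a 1,3-dipolar cycloaddition of an azomethine ylide to an alkyne.

Take the ylide next. N4 carries a formal positive charge and a methyl group, and it is double-bonded to C1, a methylene end. C6, the other methylene end, carries a formal negative charge. In the alkyne, C2 and C3 share the triple bond; C3 is the terminal carbon and bears one hydrogen, and C2 bears the ethoxymethyl group.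

The product side holds one neutral molecule, `CCOC[C:2]1=[CH:3][CH2:1][N:4](C)[CH2:6]1`. Two bonds are new there: C1-C3 forms between a methylene end and the alkyne carbon that bears the hydrogen, and C6-C2 forms between the other methylene end and the alkyne carbon that bears the ethoxymethyl group. No bond breaks as drawn. C1-N4 drops to a single bond, and C3-C2 drops to a double bond. The formal charges on N4 and C6 are gone on the product side.

Throughout this class two molecules become one; a single level serves throughout, B3LYP-D3(BJ)/def2-SVP in the gas phase, for geometries and harmonic frequencies too; a reaction energy here is the product side's energy less the reactant side's, taken between the separate, relaxed molecules of the two sides. The correction of this step is +5.6 kcal/mol: its reaction energy is -88.1 kcal/mol in electronic energy and -82.5 kcal/mol with zero-point energy. The correction is a change in zero-point energy, the energy that every vibration keeps even at absolute zero: one molecule made from two has more vibrations than the two had together. For the 22,029 computed steps of whatever class in which two molecules become one, the largest with 28 non-hydrogen atoms, the corrections have their median at +4.5 kcal/mol; +3.4 kcal/mol to +5.6 kcal/mol holds four in five; so a step of no known class is estimated by its electronic reaction energy plus 4.5 kcal/mol, with 1.1 kcal/mol as the margin. That count is mostly of cycloadditions, though, and a whole class of any kind can lie outside its margin. Narrowed to this class (482 counted steps) the median correction is +4.8 kcal/mol and four in five fall between +4.2 kcal/mol and +5.8 kcal/mol; the step told here stands inside that range. The class's rule gives a further step's reaction energy with zero-point energy as its electronic reaction energy plus 4.8 kcal/mol, give or take 1.0 kcal/mol, as far as that range reaches from the median; the two margins come from how far the corrections scatter; the error of the level itself is in neither. The coarser rule, worked on this step, gives -83.6 kcal/mol where the calculation has -82.5 kcal/mol: 1.1 kcal/mol apart, inside the coarser rule's margin of 1.1 kcal/mol. The class's rule, worked likewise: -88.1 kcal/mol plus 4.8 kcal/mol gives -83.3 kcal/mol, 0.8 kcal/mol from the computed -82.5 kcal/mol, inside the class's margin of 1.0 kcal/mol; the nearer estimate is the class's.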